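Bonds to make and break in `c1coc(-c2cc[c:1]([N:6]=[N+:7]=[N-:4])[n:8]c2)c1>>c1coc(-c2cc[c:1]3[n:6][n:7][n:4][n:8]3c2)c1`: N8-N4 has to form, and nothing on the list breaks outright. C1-N6 gains double-bond character and N7-N4 loses double-bond character. Start from the left side, `[N-:4]=[N+:7]=[N:6][c:1]1ccc(-c2ccco2)c[n:8]1`. It is a pyridine ring with two substituents. C1 is the ring carbon directly bonded to N8, the pyridine nitrogen, and it carries the azide through N6. The chain runs N6, N7, N4, with a formal plus charge on N7 and a formal minus charge on N4, so the molecule is neutral overall. A furan ring is attached through its carbon next to oxygen, at the pyridine carbon separated from N8 by one ring carbon. This is a single molecule reacting with itself: N4, the end of the chain, and N8, the ring nitrogen, are the two atoms to be joined. Joining them closes a ring of five atoms: C1, N6, N7, N4 and N8. The right side, `c1coc(-c2cc[c:1]3[n:6][n:7][n:4][n:8]3c2)c1`, shows that ring as a tetrazole, four nitrogens and one carbon, fused to the six-membered pyridine ring through the shared atoms C1 and N8. N8 has three bonded neighbours there where it had two, and the formal charges of the azide are gone from the drawing. How high is the pass between these two structures? Each number in a solvent rests on single points at the gas-phase geometries, in electronic energy at B3LYP-D3(BJ)/def2-SVP, and is set against the gas phase; the barrier is counted from the minimum at the reactant end of the path; up to 0.5 kcal/mol counts as about the same. Closing N8-N4 faces a barrier of 20.5 kcal/mol in the gas phase in the calculation. Acetonitrile lowers the barrier by 1.2 kcal/mol in the conductor-like model and lowers it by 2.0 kcal/mol in SMD. Toluene lowers the barrier by 0.6 kcal/mol in the conductor-like model and lowers it by 1.3 kcal/mol in SMD. Of the two solvents in the conductor-like model, acetonitrile gives the lower barrier, by 0.6 kcal/mol. The furan ring is drawn the same on both sides of the arrow. Charges are IAO charges. The labelled atoms are C1, the pyridine carbon bearing the azide, N8, the pyridine nitrogen, and the azide nitrogens N6, N7 and N4; at them N8-N4 forms, C1-N6 gains double-bond character and N7-N4 loses double-bond character. The labelled atoms bear 0.38 e less charge, whatever its sign, at the transition state than at the reactant end of the path. Of every 100 steps computed alike whose labelled atoms bear over 0.10 e less charge, signs aside, at the transition state, acetonitrile in the conductor-like model lowers the barrier in 31, leaves it about the same in 37 and raises it in 32: this step is one of the 31 with the lower barrier; in SMD acetonitrile lowers this step's barrier.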